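`C[Si](C)(C)[N:9]=[N+:7]=[N-:1].COC[CH:2]=[CH2:8]>>COC[C@H:2]1[N:1]=[N:7][N:9]([Si](C)(C)C)[CH2:8]1`

`C[Si](C)(C)[N:9]=[N+:7]=[N-:1].CC(=O)O[CH:2]=[CH2:8]>>CC(=O)O[C@@H:2]1[N:1]=[N:7][N:9]([Si](C)(C)C)[CH2:8]1`

The two reactions drawn here belong to one class: read from left to right, each is a 1,3-dipolar cycloaddition of an azide to an alkene.

Both the methoxymethyl member and the acetoxy member start from the same azide, trimethylsilyl azide, a straight chain of three nitrogens. N9 carries the silicon, N7 is the middle nitrogen with the formal plus charge, and N1 is the open end with the formal minus charge. The other partner in each case is a terminal alkene whose C8 is a plain methylene end and whose C2 carries one hydrogen and one substituent. The bond changes are the same in both reactions: N9-C8 forms, N1-C2 forms, C8-C2 drops to a single bond, and N9-N7 drops to a single bond. No bond is lost outright as drawn; every atom stays attached to its neighbours. The one change is the group on C2. The methoxymethyl member uses allyl methyl ether, where C2 bears a methylene linked to the methoxy oxygen. The acetoxy member uses vinyl acetate, where C2 bears the oxygen of the acetate directly. Either way the group sits on an atom that gains a bond. Each product is a triazoline, a ring of five atoms running N1, N7, N9, C8, C2, with a double bond between N1 and N7, silicon on N9 and the varied group on C2.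

A barrier means, for both members, the height above the separated molecules; the geometries come from B3LYP-D3(BJ)/def2-SVP for both levels; the numbers compared are electronic energies in the gas phase; which barrier is the lower is said only for gaps over 1.0 kcal/mol.

At M06-2X/def2-TZVP the barrier is 24.6 kcal/mol for the methoxymethyl member and 25.8 kcal/mol for the acetoxy member, a gap of 1.2 kcal/mol with the methoxymethyl member as the lower.

The methoxymethyl member's barrier stands at 22.3 kcal/mol and the acetoxy member's at 23.8 kcal/mol at ωB97M-V/def2-TZVP: the two lie 1.5 kcal/mol apart, and the methoxymethyl member has the lower barrier.

The methoxymethyl member's barrier moves by -2.3 kcal/mol from M06-2X/def2-TZVP to ωB97M-V/def2-TZVP, the acetoxy member's by -2.0 kcal/mol; taken as the acetoxy member's barrier less the methoxymethyl member's, the gap is +1.2 kcal/mol at M06-2X/def2-TZVP and +1.5 kcal/mol at ωB97M-V/def2-TZVP, a move of 0.3 kcal/mol.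

Among 648 counted pairs that 640 reactions of the class form, a barrier's move has a median size of 2.3 kcal/mol, a gap's move one of 0.2 kcal/mol, and eight of ten gaps move by no more than 0.4 kcal/mol; counted over the 374 pairs whose gap is called at M06-2X/def2-TZVP: the same order at ωB97M-V/def2-TZVP in 353, the other order in none, too close to call in 21; this pair is among those counted.

With a further pair of the class in view, the gap at ωB97M-V/def2-TZVP is estimated as the gap at M06-2X/def2-TZVP, plus or minus 0.4 kcal/mol in eight cases of ten; a barrier by itself moves by 2.3 kcal/mol in the median, at least twice as far as a gap (0.2 kcal/mol); what is counted is what the change of level does to a pair's gap, not the error of either level.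

The gap of this pair moves by 0.3 kcal/mol, which lies within the 0.4 kcal/mol that covers eight cases of ten; and the order stands: the lower barrier is the methoxymethyl member's at M06-2X/def2-TZVP and at ωB97M-V/def2-TZVP.

How often such an estimate holds was counted on some computed cases of the class; for further cases it may hold less often.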